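`C=C[C:4]#[N+:1][O-:2].C[C:3](c1cccs1)=[O:6]`

What happens to C4-O6 and O2-C3 in `C=C[C:4]#[N+:1][O-:2].C[C:3](c1cccs1)=[O:6]>>C=C[C:4]1=[N:1][O:2][C@@:3](C)(c2cccs2)[O:6]1`, and how high is the barrier on the way there?

As drawn, from left to right, this step is a 1,3-dipolar cycloaddition of a nitrile oxide to a carbonyl group.

We can take this from the drawing. C4-O6 and O2-C3 are the two bonds to be made. C4-O6 ties the nitrile carbon to the carbonyl oxygen, and O2-C3 ties the oxide oxygen to the carbonyl carbon. In the left-hand molecule a chain runs through C4, N1 and O2: C4 carries a vinyl group and is triply bonded to N1, N1 bears a formal positive charge, and O2 bears a formal negative charge. The right-hand molecule is a ketone: C3 is double-bonded to O6 and carries a methyl group and a thiophene ring, attached through the ring carbon next to sulfur. C4-N1 drops to a double bond, and O6-C3 drops to a single bond. New in the product is a ring closed through C4, N1, O2, C3 and O6, with both formal charges gone. C4 now bears O6 beside its vinyl group. C3 now bears O2 and O6 beside its methyl group and thiophene ring, and it is a stereocentre.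

In the steps of this class two molecules meet at the saddle point; either barrier is a height above the separated molecules; energies, harmonic frequencies and geometries are from B3LYP-D3(BJ)/def2-SVP, gas phase. At absolute zero the vibrations still hold energy, the zero-point energy; its change up to the saddle point corrects the electronic barrier. A correction of +0.6 kcal/mol leads from this step's barrier of 9.8 kcal/mol in electronic energy to 10.4 kcal/mol with zero-point energy. Counted over 74 of the class's steps, the correction has a median of +1.0 kcal/mol; the middle four fifths reach from +0.7 kcal/mol to +1.7 kcal/mol; the step told here lies under that range. For a further step of the class: its electronic barrier plus 1.0 kcal/mol, margin 0.7 kcal/mol: enough in at least four of five counted steps. Checked on this step itself: 10.8 kcal/mol from the rule, 10.4 kcal/mol from the calculation, a distance of 0.4 kcal/mol, inside the margin; the margin is the greater distance from the median to an end of the range, so a step past the end nearer the median may still fall inside it.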